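A: At the reactant end of the path stands `C[C:8](=[CH2:9])[CH-:1][N+:6](c1ccncc1)=[CH2:4]>>C[C:8]1=[CH:1][N:6](c2ccncc2)[CH2:4][CH2:9]1`. N6 carries a positive formal charge and a double bond to C4. C1, its neighbour on the other side, carries a negative formal charge. C8 bears a methyl group and a double bond to C9. Read along the chain, the atoms run C4, N6, C1, C8, C9, so the two methylene ends are C4 and C9.

B: And what do you call the step?

A: The step drawn here, read from left to right, is a 1,5-electrocyclisation of a C-vinyl azomethine ylide.

B: One convention for all that comes: by bond order is meant the Wiberg bond order in the IAO basis, by charge the IAO charge. Now name the bonds that the drawing changes.

A: C4-C9 forms, and it is the one new bond. C1-C8 rises to a double bond. C8-C9 drops to a single bond, and N6-C4 drops to a single bond.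

B: What does the drawn product look like?

A: It holds a five-membered ring and carries no formal charges. The methyl group stays on C8, and the pyridine ring stays on N6. None of the bonds that change lies in the pyridine ring.

B: Good, those are the structures. As for the course of the step?

A: Along the path the bonds change in one stage.

B: Where does the transition state lie?

A: The transition state is reached at 39% of the stretch of the path in which the bonds change.

B: How far has the forming bond come there?

A: Early or late is judged here by the bond order: the forming bond has come 29% of its way at the transition state (early under 40%, late over 60%), which makes it early; the place on the way, in per cent of the stretch, is a second measure.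

B: We need a convention for heights as well. The setting, unless another is named: electronic energy, B3LYP-D3(BJ)/def2-SVP, the gas phase, with a barrier measured from the minimum at the reactant end of the path. What do the atoms show at the saddle point?

A: Look at C4 and C9. The point at 39% of the stretch of the path in which the bonds change has an electronic energy at B3LYP-D3(BJ)/def2-SVP in the gas phase of 7.4 kcal/mol above the minimum at the reactant end of the path, with 2.54 Å for C4-C9 (bond order 0.41).

B: How high is the barrier?

A: The climb comes out as a barrier of 7.4 kcal/mol in electronic energy above the minimum at the reactant end of the path at B3LYP-D3(BJ)/def2-SVP in the gas phase. Beside it stands a barrier of 7.7 kcal/mol in electronic energy above the minimum at the reactant end of the path at ωB97M-V/def2-TZVP//B3LYP-D3(BJ)/def2-SVP in the gas phase.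

B: Where does C4-C9 reach half of its change?

A: C4-C9 reaches half of its change at 53% of the stretch of the path in which the bonds change.

B: Take C4 and C9 once again, past the transition state. What is the distance between them at the close of the stretch, and what is the energy there?

A: The point at 99% of the stretch of the path in which the bonds change has an electronic energy at B3LYP-D3(BJ)/def2-SVP in the gas phase of 31.9 kcal/mol below the minimum at the reactant end of the path, with 1.73 Å for C4-C9 (bond order 0.96). At 99% of that stretch the path is not yet at its end: the energy there lies 17.8 kcal/mol above the minimum at the product end of the path. The calculation gives a -49.7 kcal/mol reaction energy in electronic energy between the minima at the two ends of the path at B3LYP-D3(BJ)/def2-SVP in the gas phase.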